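I start with the drawing: `C[c:7]1[n:8][n:4][cH:9][n:2][n:6]1.C[Se][CH:10]=[CH2:3]>>C[Se][C@H:10]1[C@@:7]2(C)[N:8]=[N:4][C@H:9]([N:2]=[N:6]2)[CH2:3]1`. C7 carries a methyl group and C9 carries a hydrogen. These two carbons stand opposite each other in a six-membered ring with four nitrogens. Each has nitrogen on both sides: N8 and N6 at C7, N4 and N2 at C9. On the other partner, C10 carries one hydrogen and the selenium with its methyl group, and C3 is a bare methylene end. C10 and C3 share the double bond.

Now I commit to the bonds. C7-C10 forms. C9-C3 forms. C10-C3 drops to a single bond. N6-N2 rises to a double bond. N8-N4 rises to a double bond. C7-N6, C7-N8, N2-C9 and N4-C9 each drop to a single bond. The selenium stays on C10, and the methyl group stays on C7.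

As drawn, from left to right, this step is a Diels-Alder reaction of an azine with an alkene.

I fix where the structures come from. The saddle point and the minima on both sides were optimised at B3LYP-D3(BJ)/def2-SVP, in the gas phase. Every other level is a single point on those geometries. Two things are open. How high is the barrier? How far does the number differ from level to level?

Energies are given in electronic energy at B3LYP-D3(BJ)/def2-SVP in the gas phase, unless something else is named, and a barrier is counted from the separated molecules.

I take the barrier now. The calculation gives a barrier in electronic energy above the separated molecules at B3LYP-D3(BJ)/def2-SVP in the gas phase that comes to 8.7 kcal/mol. The whole step carries a reaction energy of -22.3 kcal/mol in electronic energy between the separate, relaxed molecules of the two sides at B3LYP-D3(BJ)/def2-SVP in the gas phase.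

Next on my list is B3LYP/def2-SVP, on the same geometries. Here the step has a barrier in electronic energy above the separated molecules at B3LYP/def2-SVP//B3LYP-D3(BJ)/def2-SVP in the gas phase that comes to 19.7 kcal/mol. For the whole step I note a reaction energy of -11.5 kcal/mol in electronic energy between the separate, relaxed molecules of the two sides at B3LYP/def2-SVP//B3LYP-D3(BJ)/def2-SVP in the gas phase. At B3LYP-D3(BJ)/def2-SVP, in electronic energy, the D3(BJ) dispersion term lowers the barrier, counted from the separated molecules, by 10.9 kcal/mol.

Then one basis set for another: B3LYP/6-31G(d) is my next level. I write down a barrier in electronic energy above the separated molecules at B3LYP/6-31G(d)//B3LYP-D3(BJ)/def2-SVP in the gas phase that comes to 19.0 kcal/mol. Beside it goes a reaction energy of -13.5 kcal/mol in electronic energy between the separate, relaxed molecules of the two sides at B3LYP/6-31G(d)//B3LYP-D3(BJ)/def2-SVP in the gas phase. In electronic energy in the gas phase, the change from B3LYP-D3(BJ)/def2-SVP to B3LYP/6-31G(d)//B3LYP-D3(BJ)/def2-SVP raises the barrier, counted from the separated molecules, by 10.2 kcal/mol.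

Last, one functional for another, with the dispersion term kept. The step now shows a barrier in electronic energy above the separated molecules at PBE0-D3(BJ)/def2-SVP//B3LYP-D3(BJ)/def2-SVP in the gas phase that comes to 5.4 kcal/mol. Its whole course carries a reaction energy of -31.2 kcal/mol in electronic energy between the separate, relaxed molecules of the two sides at PBE0-D3(BJ)/def2-SVP//B3LYP-D3(BJ)/def2-SVP in the gas phase. In electronic energy in the gas phase, the change from B3LYP-D3(BJ)/def2-SVP to PBE0-D3(BJ)/def2-SVP//B3LYP-D3(BJ)/def2-SVP lowers the barrier, counted from the separated molecules, by 3.3 kcal/mol.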